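Take the step `CC(C)/[C:4](C)=[N:5]\[C:1](=O)[NH:9]C>>CC(C)[C:4](C)([N:5]=[C:1]=O)[NH:9]C`. N9-C4 has to form and N9-C1 has to break. C4-N5 drops to a single bond, and C1-N5 rises to a double bond. So N9 keeps its methyl group and its hydrogen and changes partner, from C1 to C4. At the saddle point the reacting atoms N9, C1, N5 and C4 form a ring of four atoms.

What has to be known before any barrier is quoted? Where the structures come from. The saddle point and the minima on both sides were optimised at B3LYP-D3(BJ)/def2-SVP in the gas phase. The other two levels, B3LYP/def2-SVP and ωB97M-V/def2-TZVP, are single points on those structures. How high does the saddle point stand? What does each of the other levels give? How far does each number lie from the first?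

One convention comes first: what follows is electronic energy at B3LYP-D3(BJ)/def2-SVP in the gas phase wherever nothing else is named, with each barrier counted from the minimum at the reactant end of the path. For the passage of N9 onto C4, the calculation gives a 43.7 kcal/mol barrier in electronic energy above the minimum at the reactant end of the path at B3LYP-D3(BJ)/def2-SVP in the gas phase. What remains once the dispersion term is taken out of the energy? Next comes a 45.4 kcal/mol barrier in electronic energy above the minimum at the reactant end of the path at B3LYP/def2-SVP//B3LYP-D3(BJ)/def2-SVP in the gas phase. And what of a different functional with a different basis set? That single point yields a 43.0 kcal/mol barrier in electronic energy above the minimum at the reactant end of the path at ωB97M-V/def2-TZVP//B3LYP-D3(BJ)/def2-SVP in the gas phase.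

How far apart do the two ends of the path lie? The optimised minima show a reaction energy of 6.0 kcal/mol in electronic energy between the minima at the two ends of the path at B3LYP-D3(BJ)/def2-SVP in the gas phase. Next stands a reaction energy of 8.2 kcal/mol in electronic energy between the minima at the two ends of the path at B3LYP/def2-SVP//B3LYP-D3(BJ)/def2-SVP in the gas phase, and the remaining single point yields a reaction energy of 5.5 kcal/mol in electronic energy between the minima at the two ends of the path at ωB97M-V/def2-TZVP//B3LYP-D3(BJ)/def2-SVP in the gas phase.

Now the barriers once more, each held against the number from the optimisation, and in the same order. What is the dispersion term worth here? At B3LYP-D3(BJ)/def2-SVP, in electronic energy, the D3(BJ) dispersion term lowers the barrier, counted from the minimum at the reactant end of the path, by 1.7 kcal/mol. For the remaining single point, in electronic energy in the gas phase, the change from B3LYP-D3(BJ)/def2-SVP to ωB97M-V/def2-TZVP//B3LYP-D3(BJ)/def2-SVP moves the barrier, counted from the minimum at the reactant end of the path, by 0.7 kcal/mol, which counts as about the same.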